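What strikes the forecaster at once when it sees `C[C:3](=N)[CH3:5].C[N:1](C)[C:4](=O)O>>[H]/N=[C:3](\C)[N:1](C)C.O=[C:4](O)[CH3:5]`? The forecaster reasoned that a methyl carbon would have to pass from one carbon centre to another. That, to the forecaster, was the whole problem of this step.

You can read the rest off the drawing. Partner A is `C[C:3]([CH3:5])=N`, which bears C3 and C5, and partner B is `C[N:1](C)[C:4](=O)O`, which bears N1 and C4. C5 is the methyl carbon on C3, and C3 also carries the second methyl group and the nitrogen of the imine. C4 carries a doubly bonded oxygen, a hydroxyl group and N1, and N1 carries two methyl groups. Two bonds form, C4-C5 and N1-C3, and two break, C5-C3 and N1-C4. At the transition state the reacting atoms form a ring of four atoms.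

Now follow the forecaster's thinking. The forecaster argued that a saturated carbon had neither a lone pair nor a low-lying empty orbital to bridge two centres. It reasoned that C5 would have to be partly pentacoordinate inside a tight ring. The forecaster thought that the nitrogen half would be the easier one, with the lone pair of N1 reaching toward C3. It concluded that the carbon transfer would decide the height of the barrier. And the geometry? The forecaster expected both breaking bonds to be stretched substantially at the saddle point and still be unsevered. What about its place on the path? The forecaster judged that the two sides of the reaction would be of comparable stability. It concluded that the transition state should be central.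

Now to the calculation, and to the geometry. How far does the carbon-carbon bond that breaks stretch? The optimised structure takes you from a C5-C3 distance of 1.51 Å at the reactant end of the path to a C5-C3 distance of 2.12 Å at the transition state. The forecast of 2.10 Å for C5-C3 is 0.02 Å shorter than the calculated value and counts as a hit.

And the carbon-nitrogen bond that breaks? Here the path runs from an N1-C4 distance of 1.36 Å at the reactant end of the path to an N1-C4 distance of 1.51 Å at the transition state. The forecast of 2.00 Å for N1-C4 is 0.49 Å longer than the calculated value.

What of the two new bonds? The saddle point has an N1-C3 distance of 1.58 Å, on the way to an N1-C3 distance of 1.38 Å at the product end of the path. The other new bond stands at a C4-C5 distance of 2.33 Å at the transition state, on the way to a C4-C5 distance of 1.50 Å at the product end of the path.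

How high is the pass? Energies are given in electronic energy at ωB97M-V/def2-TZVP//B3LYP-D3(BJ)/def2-SVP in the gas phase, unless something else is named, and a barrier is counted from the separated molecules. The climb comes out as a barrier of 87.5 kcal/mol in electronic energy above the separated molecules at ωB97M-V/def2-TZVP//B3LYP-D3(BJ)/def2-SVP in the gas phase. The blind forecast of 75.0 kcal/mol for the barrier in electronic energy above the separated molecules at ωB97M-V/def2-TZVP//B3LYP-D3(BJ)/def2-SVP in the gas phase lies 12.5 kcal/mol under the calculated value. For the step as a whole, you have a reaction energy in electronic energy between the separate, relaxed molecules of the two sides at ωB97M-V/def2-TZVP//B3LYP-D3(BJ)/def2-SVP in the gas phase that comes to 3.7 kcal/mol. At this level, the step is somewhat more uphill than the forecast of comparable stability suggested.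

Which way does charge travel between the two molecules? Look at the frontier orbitals. The gap from the HOMO of partner B to the LUMO of partner A at B3LYP-D3(BJ)/def2-SVP, 6.9 eV, is smaller than the gap from the HOMO of partner A to the LUMO of partner B at B3LYP-D3(BJ)/def2-SVP, 8.3 eV. By bond order is meant the Wiberg bond order in the IAO basis, by charge the IAO charge, at B3LYP-D3(BJ)/def2-SVP. Partner A has taken up 0.39 e of charge at the transition state. On C5 you go from a charge of -0.40 e on C5 at the reactant end of the path to a charge of -0.61 e on C5 at the transition state. On N1 you go from a charge of -0.17 e on N1 at the reactant end of the path to a charge of 0.01 e on N1 at the transition state.

How far has each bond come at the saddle point? Take the new bonds and the old ones as pairs. The bond order of N1-C3 at the transition state, 0.78, is larger than that of C4-C5, 0.22, and the bond order of C5-C3 at the transition state, 0.40, is smaller than that of N1-C4, 0.82. As a share of the full change, N1-C3 has covered 66% of the way to its product bond order at the transition state, and C5-C3 has covered 60% of the way to its product bond order. For the remaining two, N1-C4 has covered 32% of the way to its product bond order, and C4-C5 has covered 22% of the way to its product bond order. What about the sequence? Along the path the bonds change in one stage, and along the path C4-C5 lags behind N1-C3. The four forming and breaking bonds have made 45% of their change in bond order on average at the transition state, with a synchronicity of 0.73 at the transition state.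

Where on the path does the saddle point stand, then? The blind forecast that the transition state would be central holds: the saddle point is central.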